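`C[C:1]#[CH:6].COc1ccc([S:8][OH:2])cc1>>COc1ccc([S@@:8]([C:1](C)=[CH2:6])=[O:2])cc1`

`C[C:1]#[CH:6].Clc1cccc([S:8][OH:2])c1>>C[C:1](=[CH2:6])[S@:8](c1cccc(Cl)c1)=[O:2]`

One class holds both reactions shown: taken from left to right as drawn, either one is a syn addition of a sulfenic acid to an alkyne over five centres, giving the vinyl sulfoxide.

Both the 4-methoxyphenyl member and the 3-chlorophenyl member have the same alkyne on the left-hand side: propyne, with the methyl group on C1 and a terminal hydrogen on C6. Beside it stands an aryl sulfenic acid, in which S8 carries the aryl ring and O2, and O2 carries H2. The right-hand side of each reaction is a single molecule, a vinyl sulfoxide. New there are the C1-S8 bond and the C6-H2 bond, which leave C6 with two hydrogens. The O2-H2 bond is gone. C6-C1 is a triple bond on the left-hand side and a double bond on the right-hand side, and the sulfur-oxygen bond is drawn single on the left-hand side and double on the right-hand side. The one group that changes from member to member is the aryl ring on S8: 4-methoxyphenyl in the 4-methoxyphenyl member, 3-chlorophenyl in the 3-chlorophenyl member. On both sides of each reaction this ring is bonded directly to S8, an atom whose bonds change. Its methoxy group stands para to the ring carbon bonded to S8, its chlorine meta, and so each sits further off.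

Lower means more negative or less positive, and a lower member is named only where the two differ by more than 1.0 kcal/mol; the same structures, those optimised at B3LYP-D3(BJ)/def2-SVP, are used at both levels; both reaction energies are defined alike: the difference between the separate, relaxed molecules of the two sides, with the left-hand side subtracted; the reaction energies compared are electronic ones, for the gas phase. The 4-methoxyphenyl member has a reaction energy of -27.1 kcal/mol at M06-2X/def2-TZVP, the 3-chlorophenyl member one of -25.4 kcal/mol; the two differ by 1.7 kcal/mol, with the 4-methoxyphenyl member the lower. The 4-methoxyphenyl member's reaction energy at ωB97M-V/def2-TZVP amounts to -30.5 kcal/mol, the 3-chlorophenyl member's to -28.9 kcal/mol: the 4-methoxyphenyl member is lower in reaction energy by 1.6 kcal/mol. Subtracting the 4-methoxyphenyl member's reaction energy from the 3-chlorophenyl member's gives the energy of a formal exchange: the 3-chlorophenyl member's reaction forwards, the 4-methoxyphenyl member's backwards. From M06-2X/def2-TZVP to ωB97M-V/def2-TZVP, -3.4 kcal/mol is the shift of the 4-methoxyphenyl member's reaction energy and -3.5 kcal/mol that of the 3-chlorophenyl member's; the difference between the two changes by 0.1 kcal/mol, from +1.7 kcal/mol to +1.6 kcal/mol. For 217 pairs from 172 reactions of the class, signs aside, the median is 2.9 kcal/mol for a reaction energy's shift and 0.2 kcal/mol for a difference's change, and 0.6 kcal/mol bounds the change in eight pairs out of ten; of 139 pairs with a lower member at M06-2X/def2-TZVP, that member is still the lower at ωB97M-V/def2-TZVP in 132, the other one in none, and the call is too close in 7; that count includes this pair. If the pair is a new one of this class, take the difference as it stands at M06-2X/def2-TZVP and use that value at ωB97M-V/def2-TZVP: eight pairs out of ten stay within 0.6 kcal/mol; the lower member stays the lower in 132 of 139 pairs that can be ranked; single reaction energies are shifted at least twice as much, 2.9 kcal/mol against 0.2 kcal/mol in the median; the accuracy of either level is not what these counts test. Held against that rule, this pair's difference changes by 0.1 kcal/mol, within the rule's 0.6 kcal/mol; and the 4-methoxyphenyl member keeps the lower reaction energy from M06-2X/def2-TZVP to ωB97M-V/def2-TZVP.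

How often such an estimate holds was counted on some computed cases of the class; for further cases it may hold less often.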